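Which bonds have to change in `CC(C)[C:1]1=[CH:2][C:5](=O)[C@@H:9]1C#N>>CC(C)/[C:1]([CH:2]=[C:5]=O)=[CH:9]/C#N`? C5-C9 breaks, and the four-membered ring of C1, C2, C5 and C9 opens. C5-C2 rises to a double bond, C1-C9 rises to a double bond, and C2-C1 drops to a single bond. The oxygen stays on C5, the cyano group stays on C9 and the isopropyl group stays on C1. In the product, C5 is doubly bonded to both C2 and the oxygen, and C9 is doubly bonded to C1.

As drawn, from left to right, this step is an electrocyclic ring opening of a cyclobutenone to a vinylketene.

Where was this path found? The saddle point and the minima on both sides were optimised at B3LYP-D3(BJ)/def2-SVP. Every other level in this text is a single point on those geometries.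

Three questions are open. How high is the saddle point above the four-membered ring? Which end of the path lies lower? And how far do these numbers differ from one level to another?

Take the level of the geometries to begin with. Unless something else is named, an energy here is an electronic energy at B3LYP-D3(BJ)/def2-SVP in the gas phase, and a barrier is counted from the minimum at the reactant end of the path. For this step the calculation finds a 22.3 kcal/mol barrier in electronic energy above the minimum at the reactant end of the path at B3LYP-D3(BJ)/def2-SVP in the gas phase. Between reactant and product lies a -7.3 kcal/mol reaction energy in electronic energy between the minima at the two ends of the path at B3LYP-D3(BJ)/def2-SVP in the gas phase.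

What comes out at M06-2X/def2-TZVP? The saddle point now stands at a 24.7 kcal/mol barrier in electronic energy above the minimum at the reactant end of the path at M06-2X/def2-TZVP//B3LYP-D3(BJ)/def2-SVP in the gas phase. Reactant and product are separated by a -6.4 kcal/mol reaction energy in electronic energy between the minima at the two ends of the path at M06-2X/def2-TZVP//B3LYP-D3(BJ)/def2-SVP in the gas phase. Set against the level of the geometries, the barrier shifts as follows: in electronic energy in the gas phase, the change from B3LYP-D3(BJ)/def2-SVP to M06-2X/def2-TZVP//B3LYP-D3(BJ)/def2-SVP raises the barrier, counted from the minimum at the reactant end of the path, by 2.4 kcal/mol.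

One more level remains: what comes out at PBE0-D3(BJ)/def2-TZVP? For the saddle point, the computed value is a 23.7 kcal/mol barrier in electronic energy above the minimum at the reactant end of the path at PBE0-D3(BJ)/def2-TZVP//B3LYP-D3(BJ)/def2-SVP in the gas phase. Between the two ends stands a -3.8 kcal/mol reaction energy in electronic energy between the minima at the two ends of the path at PBE0-D3(BJ)/def2-TZVP//B3LYP-D3(BJ)/def2-SVP in the gas phase. Against the level of the geometries once more, in electronic energy in the gas phase, the change from B3LYP-D3(BJ)/def2-SVP to PBE0-D3(BJ)/def2-TZVP//B3LYP-D3(BJ)/def2-SVP raises the barrier, counted from the minimum at the reactant end of the path, by 1.4 kcal/mol.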